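How far apart do two calculations put the barrier of this step, and what do I allow for on a next step like it?

Start from the drawing, `CC(C)[C-:7]([CH:1]=[CH2:2])[N+:3]#[C:4]C>>CC(C)[C:7]1=[CH:1][CH2:2][C:4](C)=[N:3]1`, and read off what sits on each labelled atom. On the left, C7 carries the formal negative charge and three groups: an isopropyl group, the vinyl group made of C1 and C2, and N3. N3 carries the formal positive charge and a triple bond to C4, and C4 bears a methyl group. The step drawn here, read from left to right, is a 1,5-electrocyclisation of a C-vinyl nitrile ylide.

Read the labelled atoms as one open chain: C2, C1, C7, N3, C4. C2 is a methylene end with two hydrogens, and C1 next to it has one hydrogen. C4, at the other end, has the methyl group and no hydrogen. The isopropyl group stands on C7, the middle atom of the chain.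

Now compare the two sides of the arrow. C4-C2 forms and joins the two ends of the chain. C1-C2 drops to a single bond, and C7-C1 rises to a double bond. No bond breaks, and no hydrogen moves to another atom: C2 and C1 hold the same hydrogens on both sides, and the isopropyl and methyl groups stay on C7 and C4.

The product carries a five-membered ring with no formal charge, in which C4 now has a double bond to N3 and C2 is the ring's methylene between C1 and C4.

Electronic energies in the gas phase, barriers from the reactant at its lowest located minimum; both levels on geometries from B3LYP-D3(BJ)/def2-SVP. Between B3LYP-D3(BJ)/def2-SVP and B3LYP-D3(BJ)/def2-TZVP this step's barrier moves by -0.7 kcal/mol: from 12.7 kcal/mol to 12.0 kcal/mol. That move has a median of -0.7 kcal/mol in its class (65 steps computed alike) and runs from -1.2 kcal/mol to -0.5 kcal/mol in eight of ten: this step lies inside that span. The barrier at B3LYP-D3(BJ)/def2-SVP with the class's median added came within 0.5 kcal/mol of the barrier at B3LYP-D3(BJ)/def2-TZVP in eight of ten or more of these steps: allow for as much on a next step of the class. For this step too the sum came within the allowance: 12.0 kcal/mol, 0.0 kcal/mol from its barrier at B3LYP-D3(BJ)/def2-TZVP; taken as it is, the barrier at B3LYP-D3(BJ)/def2-SVP misses that at B3LYP-D3(BJ)/def2-TZVP by 0.7 kcal/mol; this step is itself among the 65 steps counted.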